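The bonds to account for in `c1csc([C:2]#[N+:9][O-:6])c1.C[C:5](CC#N)=[CH2:3]>>C[C@:5]1(CC#N)[O:6][N:9]=[C:2](c2cccs2)[CH2:3]1` are C2-C3 and O6-C5. Both are new, and C2-C3 joins the nitrile carbon to the methylene end of the alkene. Nothing is drawn as breaking outright: C3-C5 drops to a single bond, and C2-N9, drawn triple, ends up double. The product carries a five-membered ring. The step drawn here, read from left to right, is a 1,3-dipolar cycloaddition of a nitrile oxide to an alkene.

Which atom comes from which molecule, and what sits on each? Partner A is `[O-:6][N+:9]#[C:2]c1cccs1`, which bears C2, O6 and N9, and partner B is `[CH2:3]=[C:5](C)CC#N`, which bears C3 and C5. O6 is bonded to N9 and N9 to C2, so these three atoms form a chain whose two ends, C2 and O6, are the atoms that gain new bonds. C2 bears a thiophene ring, C3 is a methylene end, and C5 bears a methyl group and a cyanomethyl group.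

Does the path stop at an intermediate on the way? Along the path the bonds change in one stage.

How long are the new bonds at the saddle point, then? The optimised structure has lengths of 2.22 Å for C2-C3 and 2.39 Å for O6-C5 at the transition state. The ring at the other end of the path has a C2-C3 distance of 1.51 Å at the product end of the path and an O6-C5 distance of 1.45 Å.

How much bonding do those stretched contacts carry? The charges are IAO charges and the bond orders are of Wiberg's kind, in the IAO basis, at B3LYP-D3(BJ)/def2-SVP. In this structure, the bond order of C2-C3 at the transition state, 0.29, is larger than that of O6-C5, 0.18. C2-C3 has covered 29% of the way to its product bond order at the transition state, and O6-C5 has covered 20% of the way to its product bond order. The two forming bonds have made 25% of their change in bond order on average, and the transition state is early.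

And the bonds whose order goes down along the path? The same structure has a C2-N9 bond order of 2.05 at the transition state, a C3-C5 bond order of 1.63 and an O6-N9 bond order of 1.40.

Which partner gives electrons as the two approach? Partner B has given up 0.04 e of charge at the transition state, and partner A has taken up 0.04 e of charge at the transition state.

How high is the pass? Energies are given in electronic energy at ωB97M-V/def2-TZVP//B3LYP-D3(BJ)/def2-SVP in the gas phase and a barrier is counted from the complex of the two partners, unless something else is named. The calculation gives a 16.9 kcal/mol barrier in electronic energy above the complex of the two partners at ωB97M-V/def2-TZVP//B3LYP-D3(BJ)/def2-SVP in the gas phase.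

What does it cost to bend each partner into its shape at the saddle point? The electronic distortion energy of partner B at B3LYP-D3(BJ)/def2-SVP in the gas phase, 4.9 kcal/mol, is smaller than that of partner A, 18.1 kcal/mol.

Where does the step end? The ring closes with a -50.0 kcal/mol reaction energy in electronic energy between the minima at the two ends of the path at ωB97M-V/def2-TZVP//B3LYP-D3(BJ)/def2-SVP in the gas phase.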